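`[H]/[N:6]=[CH:4]\C.O=[CH:1][NH:9]O`

The bonds to be made and broken run between the labelled atoms C1, C4, N6 and N9 of the reaction `[H]/[N:6]=[CH:4]\C.O=[CH:1][NH:9]O>>C[C@@H:4]([NH:6][NH:9]O)[CH:1]=O`. In this step, as in every member of its class, a carbon-carbon bond forms, a nitrogen-nitrogen bond forms, a carbon-nitrogen bond breaks and a carbon-nitrogen double bond becomes a single bond; the members are steps that start from two molecules, all from a public data set and recomputed here. The class takes in which changing bonds share an atom and leaves out all else in a structure; in size the members go up to 10 non-hydrogen atoms. The first molecule is an imine: C4 carries a methyl group and one hydrogen, and N6, at the other end of the double bond, carries one hydrogen. The second molecule is a formamide with a hydroxyl group on its nitrogen: C1 carries one hydrogen and a doubly bonded oxygen, and N9, joined to C1, carries one hydrogen and the hydroxyl group. The formyl carbon C1 changes partners: N9-C1 breaks and C4-C1 forms. N9 is bound to N6 instead, as N6-N9 forms, and C4-N6 drops to a single bond. At the saddle point the reacting atoms C1, C4, N6 and N9 make up a ring of four atoms. In the product C4 is a stereocentre bearing the methyl group, one hydrogen, the formyl group and N6; N6 and N9 each bear one hydrogen, and the new chain of nitrogen, nitrogen and oxygen ends in the hydroxyl group. On geometries from B3LYP-D3(BJ)/def2-SVP throughout: electronic energies in the gas phase, with barriers from the separated molecules. The barrier of this step: 62.7 kcal/mol at B3LYP-D3(BJ)/def2-SVP; 70.6 kcal/mol at ωB97M-V/def2-TZVP; the move, +7.9 kcal/mol. The class's own record, 44 steps computed alike: a median move of +6.7 kcal/mol, eight of ten from +4.8 kcal/mol to +9.7 kcal/mol: this step lies inside that span. The barrier at ωB97M-V/def2-TZVP of a next step computed alike is estimated by its barrier at B3LYP-D3(BJ)/def2-SVP with the class's median added, give or take 3.0 kcal/mol: in the class itself that held for eight of ten or more of the steps. Two distances for this step: 7.9 kcal/mol between its barriers at B3LYP-D3(BJ)/def2-SVP and at ωB97M-V/def2-TZVP as they stand, 1.2 kcal/mol once the median is added (69.4 kcal/mol): the latter is within the allowance. The 44 steps counted include this step.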